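Take the drawing and read off what sits on the reacting atoms: in `O=[C:9]=[CH:5]Cl.C[C:8]1=[CH:6]C1>>C[C@@:8]12C[C@@H:6]1[C:9](=O)[C@H:5]2Cl` you find a chlorine and a hydrogen on C5, an oxygen on C9, a methyl group on C8 and a hydrogen on C6. As drawn, from left to right, this step is a [2+2] cycloaddition of a ketene with an alkene to a cyclobutanone. What are the two molecules? `O=[C:9]=[CH:5]Cl` is the ketene, with C5 doubly bonded to C9. `C[C:8]1=[CH:6]C1` is the alkene, a three-membered ring whose double bond joins C8 to C6, with a methylene group closing the ring. Which bonds change? C5-C8 forms, and C9-C6 forms. C5-C9 drops to a single bond, and C6-C8 drops to a single bond. What do you have in the end? In `C[C@@:8]12C[C@@H:6]1[C:9](=O)[C@H:5]2Cl` a four-membered ring and a three-membered ring share the edge between C6 and C8. One level serves throughout, B3LYP-D3(BJ)/def2-SVP, and the energies are electronic; the zero of every barrier is the separated molecules; a solvent model enters by single points alone, on the geometries optimised in the gas phase. For this step a barrier of 5.7 kcal/mol in the gas phase stands beside one of 3.8 kcal/mol in a conductor-like polarizable continuum model of toluene: the change of medium shifts the barrier by -1.9 kcal/mol. Across the 79 steps counted in this class, the barrier shifts by a median of -1.7 kcal/mol, in eight of ten steps by -3.1 kcal/mol to -0.9 kcal/mol; this step belongs to those counted and lies within that span. Should a further step of the class come up, the estimate of the barrier in the conductor-like model of toluene is the value in the gas phase less 1.7 kcal/mol; that estimate has a margin of 1.4 kcal/mol, the farthest that the span runs from its median; such a margin leaves the continuum model's own error aside; with 1.4 kcal/mol of margin on 1.7 kcal/mol, eight cases of ten share the sign of the shift, while its size runs from -3.1 kcal/mol to -0.9 kcal/mol. On the present step 5.7 kcal/mol less 1.7 kcal/mol comes out at 4.0 kcal/mol; in the conductor-like model of toluene the calculation finds 3.8 kcal/mol; the two lie 0.2 kcal/mol apart, inside the margin; the barrier in the gas phase, left as it is, lies 1.9 kcal/mol from the value computed in the conductor-like model of toluene.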